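Look at the two molecules before you think about any energy. In `C/[N+:7]([CH2-:8])=[CH:4]/C#N` the nitrogen N7 carries a formal positive charge and a methyl group, and it stands between two carbons: C8, a methylene end drawn with a formal negative charge, and C4, which bears a cyano group. In `CN(C)C(=O)[CH:9]=[CH2:3]` the alkene runs from the unsubstituted methylene C3 to C9, and C9 carries the dimethylamide group.

What has to happen? Compare with the product `CN(C)C(=O)[C@@H:9]1[CH2:8][N:7](C)[C@@H:4](C#N)[CH2:3]1`. C4-C3 forms and C8-C9 forms, so a ring closes. The product ring has five members: four carbons and the nitrogen. C3-C9 drops to a single bond, and so does N7-C4. The transition state located for this step is the endo one, with the amide carbonyl group s-cis to the reacting C3-C9 double bond.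

Now the questions. How high is the saddle point, and does the answer stay put when you keep the geometries and change the way the energy is evaluated? And what does a surrounding medium do to it?

You need a convention before any value makes sense: energies are given in electronic energy at ωB97M-V/def2-TZVP//B3LYP-D3(BJ)/def2-SVP in the gas phase, unless something else is named, and a barrier is counted from the separated molecules. For this saddle point the calculation finds a -5.7 kcal/mol barrier in electronic energy above the separated molecules at ωB97M-V/def2-TZVP//B3LYP-D3(BJ)/def2-SVP in the gas phase. Yes, you read the sign correctly.

What do the other levels say for the same structures? Side by side, keeping the structures of the saddle point and of the minima on both sides as B3LYP-D3(BJ)/def2-SVP gave them, the barrier in electronic energy above the separated molecules in the gas phase is -9.1 kcal/mol at B3LYP-D3(BJ)/def2-SVP, -5.1 kcal/mol at B3LYP-D3(BJ)/def2-TZVP, -7.3 kcal/mol at PBE0-D3(BJ)/def2-TZVP, -7.3 kcal/mol at ωB97X-D/def2-SVP and -5.7 kcal/mol at ωB97M-V/def2-TZVP.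

Take each against the level that produced the geometry. With the same functional, going from B3LYP-D3(BJ)/def2-SVP to B3LYP-D3(BJ)/def2-TZVP//B3LYP-D3(BJ)/def2-SVP, in electronic energy in the gas phase, raises the barrier, counted from the separated molecules, by 4.0 kcal/mol. Change the functional as well, and going from B3LYP-D3(BJ)/def2-SVP to PBE0-D3(BJ)/def2-TZVP//B3LYP-D3(BJ)/def2-SVP, in electronic energy in the gas phase, raises the barrier, counted from the separated molecules, by 1.8 kcal/mol. Keep the basis of the geometry, and going from B3LYP-D3(BJ)/def2-SVP to ωB97X-D/def2-SVP//B3LYP-D3(BJ)/def2-SVP, in electronic energy in the gas phase, raises the barrier, counted from the separated molecules, by 1.7 kcal/mol.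

That leaves the medium. With toluene as the continuum, going from the gas phase to a conductor-like polarizable continuum model of toluene at B3LYP-D3(BJ)/def2-SVP, in electronic energy, raises the barrier, counted from the separated molecules, by 2.5 kcal/mol. With acetonitrile, going from the gas phase to a conductor-like polarizable continuum model of acetonitrile at B3LYP-D3(BJ)/def2-SVP, in electronic energy, raises the barrier, counted from the separated molecules, by 4.7 kcal/mol.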